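Notes for later, this one is a ring opening. In `C[C@@:8]1(Br)[CH:2]=[CH:4][C:6]1=O>>C/[C:8](Br)=[CH:2]/[CH:4]=[C:6]=O`, C6-C8 breaks, and that is the one bond drawn as broken; the drawing shows no new link between atoms. C8, C2, C4 and C6 make up a four-membered ring in the reactant, with the methyl group and the bromine on C8 and the carbonyl oxygen on C6. Reading across to the right-hand side, the ring is gone. C2-C8 rises to a double bond, C4-C2 drops to a single bond, and C6-C4 rises to a double bond, while C6 keeps its double bond to oxygen. C8 still carries the methyl group and the bromine.

As drawn, from left to right, this step is an electrocyclic ring opening of a cyclobutenone to a vinylketene.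

Geometry note: the saddle point and the minima on both sides were optimised at B3LYP-D3(BJ)/def2-SVP in the gas phase, and every other level here is a single point on those geometries. Two single points to look at: B3LYP/6-31G(d), then M06-2X/6-31G(d). What I want to keep from this: how high is the saddle point for breaking C6-C8, what does each level give for it, and how far do those numbers differ?

Unless something else is named, barriers are counted from the reactant at its lowest located minimum and given in electronic energy, in the gas phase, at B3LYP-D3(BJ)/def2-SVP. The ring opening faces a barrier of 31.8 kcal/mol above the reactant at its lowest located minimum, in electronic energy at B3LYP-D3(BJ)/def2-SVP in the gas phase. The first single point assigns this saddle point a barrier of 32.6 kcal/mol above the reactant at its lowest located minimum, in electronic energy at B3LYP/6-31G(d)//B3LYP-D3(BJ)/def2-SVP in the gas phase. The second single point leaves the ring opening with a barrier of 35.9 kcal/mol above the reactant at its lowest located minimum, in electronic energy at M06-2X/6-31G(d)//B3LYP-D3(BJ)/def2-SVP in the gas phase.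

Now the two ends of the path, ring against open chain. In the drawn direction, the geometry's own level gives a -7.4 kcal/mol reaction energy between the reactant and the product, each at its lowest located minimum, in electronic energy at B3LYP-D3(BJ)/def2-SVP in the gas phase. The first single point assigns a -6.3 kcal/mol reaction energy between the reactant and the product, each at its lowest located minimum, in electronic energy at B3LYP/6-31G(d)//B3LYP-D3(BJ)/def2-SVP in the gas phase. The second one comes out at a -4.1 kcal/mol reaction energy between the reactant and the product, each at its lowest located minimum, in electronic energy at M06-2X/6-31G(d)//B3LYP-D3(BJ)/def2-SVP in the gas phase.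

Now the shifts against the geometry's own level, taking the two single points in the same order. From B3LYP-D3(BJ)/def2-SVP to B3LYP/6-31G(d)//B3LYP-D3(BJ)/def2-SVP the barrier, counted from the reactant at its lowest located minimum, moves by 0.8 kcal/mol: the two values count as about the same; both barriers are in electronic energy in the gas phase. Next, the second single point. From B3LYP-D3(BJ)/def2-SVP to M06-2X/6-31G(d)//B3LYP-D3(BJ)/def2-SVP the barrier, counted from the reactant at its lowest located minimum, rises by 4.1 kcal/mol; both barriers are in electronic energy in the gas phase.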